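Which bonds have to be made and broken in `C[C:6](=O)[C@@:2]1(C)[CH:5]=[CH:3][C:7](c2ccccn2)=[CH:9]1>>C[C:6](=O)[C@H:9]1[C:2](C)=[CH:5][CH:3]=[C:7]1c1ccccn1`? C6-C9 has to form and C6-C2 has to break; no other bond is made or lost.

The step drawn here, read from left to right, is a [1,5]-sigmatropic shift of an acyl group around a cyclopentadiene ring.

What is the reactant? It is a five-membered carbon ring of C2, C5, C3, C7 and C9, with C3-C5 and C9-C7 as its two double bonds as drawn. C2 is the one saturated ring atom. It carries a methyl group and the acetyl group, whose carbonyl carbon is C6, so C2 has four carbon neighbours and no hydrogen, and it is the stereocentre of the molecule. C7 carries a pyridine ring, joined through the carbon next to the pyridine nitrogen. C9, C5 and C3 each carry one hydrogen.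

Which ring atom receives the acetyl group? It is C9, the ring neighbour of C2 on the side of C7. C6 keeps its methyl group and its oxygen on both sides of the arrow. C6-C2 breaks and C6-C9 forms in the same step.

What happens to the double bonds of the ring? C3-C5 drops to a single bond, and so does C9-C7. C2-C5 rises to a double bond, and C7-C3 rises to a double bond. The pyridine ring and the carbon-oxygen double bond of the acetyl group stay as drawn.

What is new in the product? C9 is now the saturated ring atom and the stereocentre: it bears the acetyl group and its hydrogen. C2 is now a double-bond carbon that bears the methyl group alone.

The geometries come from B3LYP-D3(BJ)/def2-SVP; the barriers, electronic energies in the gas phase, count from the reactant at its lowest located minimum. This step's barrier reads 17.7 kcal/mol at B3LYP-D3(BJ)/def2-SVP and 20.9 kcal/mol at ωB97M-V/def2-TZVP, a move by +3.2 kcal/mol. Over 60 steps of the class, computed alike, that change has a median of +2.2 kcal/mol; its middle eight tenths run from 0.0 kcal/mol to +3.2 kcal/mol: this step lies at the upper edge of that span. For a next step of this class computed alike: add the class's median to the barrier at B3LYP-D3(BJ)/def2-SVP and allow for 2.2 kcal/mol: so near the sum came to the barrier at ωB97M-V/def2-TZVP in eight of ten or more of these steps. On this step itself 17.7 kcal/mol with the median added gives 19.9 kcal/mol, 1.0 kcal/mol from the 20.9 kcal/mol at ωB97M-V/def2-TZVP: within that allowance.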